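A: Take `CC(C)=C/[C:3](C)=[NH+:6]\[O-:7]`. C3 carries a methyl group and an alkenyl arm that ends in two methyl groups. C3 is drawn double-bonded to N6, which bears a hydrogen and a formal positive charge. O7 sits on N6 with a formal negative charge.

B: And the product?

A: `CC(C)=C[C:3]1(C)[O:7][NH:6]1`. C3, N6 and O7 make a three-membered ring there. The methyl group and the alkenyl arm stay on C3, the hydrogen stays on N6, and the formal charges are gone.

B: Then the bookkeeping is brief. C3-O7 forms. N6-C3 drops to a single bond. The alkenyl double bond is drawn the same on both sides.

A: Yes. At the transition state the reacting atoms form a ring of three atoms, the same three that make the product ring.

B: My questions, then. Where on the path does the transition state lie? How high is it? How long is C3-O7, and how strong, as the ring closes?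

A: Two conventions come before any number. For the bonds, bond orders are Wiberg bond orders in the IAO basis. For the energies, the level is B3LYP-D3(BJ)/def2-SVP in the gas phase and the energies are given in electronic energy, unless something else is named; a barrier is counted from the minimum at the reactant end of the path.

B: Good. Start with the shape of the path.

A: In the calculation the path runs in one stage. As for the saddle point, the transition state lies at 0% of the stretch of the path in which the bonds change.

B: And if one goes by the bonds themselves?

A: Judged by how far the bond changes have come, the transition state is early.

B: Now the height.

A: The ring closure has a 47.5 kcal/mol barrier in electronic energy above the minimum at the reactant end of the path at B3LYP-D3(BJ)/def2-SVP in the gas phase. On the same geometries, the second method gives a 44.9 kcal/mol barrier in electronic energy above the minimum at the reactant end of the path at ωB97M-V/def2-TZVP//B3LYP-D3(BJ)/def2-SVP in the gas phase.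

B: Move on toward the product side. The thing to watch is the oxygen and its distance to C3. Where does that contact reach the midpoint of its change?

A: By the computed bond orders, C3-O7 reaches half of its change at 37% of the stretch of the path in which the bonds change.

B: Then show me a point beyond that mark. What is the distance between carbon and oxygen there, and what is the energy?

A: Looking at the ring atoms, at 48% of the stretch of the path in which the bonds change the electronic energy at B3LYP-D3(BJ)/def2-SVP in the gas phase is 37.8 kcal/mol above the minimum at the reactant end of the path, with C3-O7 at 1.78 Å (bond order 0.67).

B: The ring is still to be finished. Near the product end I want the same two things again: the length of the new bond with its bond order, and the energy counted from the reactant minimum.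

A: Close to the end of the stretch, at 94% of that stretch the energy is 21.9 kcal/mol, with C3-O7 at 1.50 Å (bond order 0.86).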